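A: Here is the step as drawn: `[C:5](=[O:4])([O:7][C:1](C)(C)[CH3:6])N(c1nc2c(cc(cc2)[N+]([O-])=O)[nH]1)CC(C)C>>N([C:5](=[O:7])[OH:4])(c1nc2ccc(cc2[nH]1)[N+]([O-])=O)CC(C)C.[CH2:6]=[C:1](C)C`. C1 bears two methyl groups, C6 and O7, and H6 sits on the methyl carbon C6. O7 links C1 to the carbonyl carbon C5, whose carbonyl oxygen is O4. C5 also bears a nitrogen with an isobutyl group and a nitrobenzimidazole ring.

B: Which bonds change?

A: One bond forms, O4-H6. Two break, O7-C1 and C6-H6. C5-O4 turns into a single bond, while C5-O7 and C1-C6 each rise to a double bond. This is a loss of isobutene from a tert-butyl carbamate.

B: What should the structures lead one to expect?

A: The forecaster expected a strongly polar transition state, with O7-C1 stretched well beyond a normal single bond. It reasoned that the alkyl groups at C1 would stabilise the growing positive charge. H6 should be about evenly shared between C6 and O4.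

B: And the ring on nitrogen?

A: The forecaster argued that the electron-withdrawing ring would make the carbamate a better leaving group and that it would make O4 a weaker base. It expected the two effects largely to cancel. It reasoned that the barrier would stay high in the gas phase, with nothing there to stabilise the charge separation.

B: Now the calculation. What do the breaking bonds look like in the reactant?

A: The computed structure has an O7-C1 separation of 1.48 Å at the start of the path and C6-H6 at 1.09 Å at the reactant end of the path.

B: And at the saddle point?

A: The calculation finds lengths of 1.46 Å for O4-H6 and 2.25 Å for O7-C1 and 1.22 Å for C6-H6 at the transition state. The guess of 1.30 Å for O4-H6 proved 0.16 Å too short. As for the breaking carbon-oxygen bond, the forecast of 2.35 Å for O7-C1 ended up 0.10 Å too long. On the other side stands O4-H6 at 0.98 Å at the path's end.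

B: Can the bonding at the transition state be put in numbers?

A: Wiberg bond orders are those of GFN2-xTB. For the three bonds that form or break, the computation yields an O4-H6 bond order of 0.24 in the transition state, an O7-C1 bond order of 0.17 and a C6-H6 bond order of 0.58. H6 is thus bound more to C6, and less to O4, than the guess of about even sharing had it. The remaining three come out as a C5-O4 bond order of 1.40, a C5-O7 bond order of 1.42 and a C1-C6 bond order of 1.35.

B: How high is the climb?

A: The energies and coordinates were obtained with a neural network potential named OrbMol v2. The potential was fitted to ωB97M-V in def2-TZVPD. A small network trained on related steps at the potential's target DFT level corrected the electronic energies. The zero is the starting minimum, with gas-phase electronic energy. This step has a barrier of 37.8 kcal/mol. The blind guess of 39.0 kcal/mol for the barrier came out 1.2 kcal/mol too high. The path started from one initial conformer.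

B: And where does the step finish?

A: For the whole step, the calculation gives a reaction energy of 8.3 kcal/mol between the path's two minima, with the products together as one complex. Zero-point energy is not part of the electronic energies, and a hydrogen moves in this step. A hydrogen bond that is not drawn joins a hydrogen on nitrogen to O7 at all three points.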